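`C1C[C@@H](C(=O)N[C@H](c2ccccc2)CC(O)=O)[CH2:5][N:6]([CH2:1]1)[C:3]([c:4]1[o:7]c2ccc(/C(N)=N/[H])cc2c1)=[O:2]`

The carbonyl carbon C3 carries the oxygen O2, the furan carbon C4 of a benzofuran, and the piperidine nitrogen N6, whose ring methylene carbons C1 and C5 flank it. The whole molecule is `C1C[C@@H](C(=O)N[C@H](c2ccccc2)CC(O)=O)[CH2:5][N:6]([CH2:1]1)[C:3]([c:4]1[o:7]c2ccc(/C(N)=N/[H])cc2c1)=[O:2]`. Both geometries and energies were taken from OrbMol v2, which is a neural network potential. The benzofuran carries an amidine on its benzene ring, and the furan oxygen O7 is bonded to C4. The piperidine carries, on the ring carbon bonded to C5, an amide side chain that ends in a phenyl group and a carboxylic acid. The motion is a rotation about the bond from carbon to nitrogen of a tertiary amide. The drawing leaves several matters open. Which methylene carbon lies on the side of O2 at each end of the motion? Where do C1 and C5 sit when the turn is halfway? Does C3-N6 stretch on the way up, does C3-O2 respond, and does N6 keep its shape? Does the benzofuran stay still while the piperidine turns? What does the passage cost, and do the two ends differ? The potential mimics ωB97M-V with def2-TZVPD. The side of O2 is held by C5 before the turn and by C1 after the turn. Before the turn the torsion O2-C3-N6-C1 is about 150°, at the saddle point 64°, after the turn about 0°. At the saddle point the torsion angle O2-C3-N6-C5 comes to -65°; it is about 0° before the turn and about -155° after the turn. At the saddle point both groups on N6 lean toward O2, one on each face of the carbonyl plane. The bonds at the carbonyl carbon come next. C3-N6 is 1.37 Å before the turn, 1.43 Å in the transition structure and 1.36 Å after the turn. C3-O2 is 1.21 Å in the transition state, against 1.22 Å before the turn and 1.22 Å after the turn. Before the turn the total of the bond angles around N6 is 353°, at the saddle point about 340°, after the turn 355°. The group joined through C4-C3 turns as well. At the saddle point the twist about C4-C3 (zero when flat) comes to about 0°; it is about 35° before the turn and about 35° after the turn. The measure is gas-phase electronic energy, from the starting minimum. The passage runs through a saddle point 12.0 kcal/mol above the start. The path was traced from one initial conformer. The end minus the start is 0.0 kcal/mol, too little to call one the lower. Only one of the two ways over the top was calculated.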